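Start with what you can read off the drawing: `Clc1cccc(-c2cc[n:3]cc2)c1.C[C:2](=[O:9])[O:1][OH:7]>>Clc1cccc(-c2cc[n+:3]([O-:7])cc2)c1.C[C:2]([OH:9])=[O:1]`. On the left, N3 is the ring nitrogen of a pyridine, with a ring carbon on each side. The ring carbon opposite N3 carries a phenyl ring, and that ring has a chlorine at its meta position. On the partner, O7 carries H7 and is bonded to O1. O1 sits on C2, and C2 carries a methyl group and a double bond to O9.

As drawn, from left to right, this step is an oxidation of a pyridine at nitrogen to its N-oxide by a peracid.

Which bonds change? N3-O7 forms and H7-O9 forms, while O7-O1 breaks and O7-H7 breaks. C2-O9 drops to a single bond, and O1-C2 rises to a double bond.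

So what barrier should you expect from the drawing alone? The forecaster pictured the attack of N3 on O7, the oxygen-oxygen cleavage and the proton relay as one cyclic event. It reasoned that charge separation should stay small along such a path. The forecaster judged the remote aryl group and its chlorine to leave the lone pair of N3 only slightly less available than in a plain pyridine. It expected a barrier a little above that of a plain pyridine.

And the reaction energy? The forecaster argued that a strong nitrogen-oxygen bond should replace a weak oxygen-oxygen bond. It expected the relaxed acid to add to that drive, and it expected a downhill step.

From here on, the level is ωB97M-V/def2-TZVP//B3LYP-D3(BJ)/def2-SVP in the gas phase, the energies are given in electronic energy and a barrier is counted from the separated molecules, unless something else is named. How high is the barrier, then? The calculation finds a 22.9 kcal/mol barrier at ωB97M-V/def2-TZVP//B3LYP-D3(BJ)/def2-SVP in the gas phase, in electronic energy, above the separated molecules. The blind forecast of 18.0 kcal/mol for the barrier in electronic energy above the separated molecules at ωB97M-V/def2-TZVP//B3LYP-D3(BJ)/def2-SVP in the gas phase lies 4.9 kcal/mol under the calculated value.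

Now, where do you start counting? The two partners can settle into a complex, and that minimum is a starting point of its own. The same saddle point then stands at a 31.6 kcal/mol barrier at ωB97M-V/def2-TZVP//B3LYP-D3(BJ)/def2-SVP in the gas phase, in electronic energy, above the complex of the two partners. Counted from the complex of the two partners the barrier in electronic energy at B3LYP-D3(BJ)/def2-SVP in the gas phase is 13.6 kcal/mol higher than counted from the separated molecules. One caution: in a basis of this size each partner borrows the other's basis functions once the two are close, which lowers the complex and the transition state by a few kcal/mol against the separated molecules (basis-set superposition).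

Next, keep the geometries and change the method. What do you get? One set of structures, the saddle point and the minima on both sides as optimised at B3LYP-D3(BJ)/def2-SVP, gives a barrier in electronic energy above the separated molecules in the gas phase of 12.5 kcal/mol at B3LYP-D3(BJ)/def2-SVP, 15.1 kcal/mol at B3LYP/6-31G(d), 16.1 kcal/mol at PBE0-D3(BJ)/def2-SVP, 21.1 kcal/mol at ωB97X-D/def2-SVP and 22.9 kcal/mol at ωB97M-V/def2-TZVP. Now measure each one against the level of the geometry. From B3LYP-D3(BJ)/def2-SVP to B3LYP/6-31G(d)//B3LYP-D3(BJ)/def2-SVP the barrier, counted from the separated molecules, rises by 2.6 kcal/mol; both barriers are in electronic energy in the gas phase. In the same way, from B3LYP-D3(BJ)/def2-SVP to PBE0-D3(BJ)/def2-SVP//B3LYP-D3(BJ)/def2-SVP the barrier, counted from the separated molecules, rises by 3.6 kcal/mol; both barriers are in electronic energy in the gas phase. And from B3LYP-D3(BJ)/def2-SVP to ωB97X-D/def2-SVP//B3LYP-D3(BJ)/def2-SVP the barrier, counted from the separated molecules, rises by 8.6 kcal/mol; both barriers are in electronic energy in the gas phase.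

Where does the step lead? The path shows a -26.7 kcal/mol reaction energy at ωB97M-V/def2-TZVP//B3LYP-D3(BJ)/def2-SVP in the gas phase, in electronic energy, between the minima at the two ends of the path. It also shows a -29.3 kcal/mol reaction energy at B3LYP-D3(BJ)/def2-SVP in the gas phase, in electronic energy, between the minima at the two ends of the path. Last comes a -21.4 kcal/mol reaction energy at ωB97M-V/def2-TZVP//B3LYP-D3(BJ)/def2-SVP in the gas phase, in electronic energy, between the separate, relaxed molecules of the two sides. The blind forecast of -46.0 kcal/mol for the reaction energy in electronic energy between the separate, relaxed molecules of the two sides at ωB97M-V/def2-TZVP//B3LYP-D3(BJ)/def2-SVP in the gas phase lies 24.6 kcal/mol under the calculated value.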